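The ring in which the bonds change is read from the reaction as drawn, `FC(F)(F)[C:6]#[N+:8][O-:1].COC(=O)[C:4](Cl)=[CH2:9]>>COC(=O)[C@:4]1(Cl)[O:1][N:8]=[C:6](C(F)(F)F)[CH2:9]1`: at the saddle point the reacting atoms O1, N8, C6, C9 and C4 form a ring of five atoms, and the ester carbonyl group is s-cis to the reacting C9-C4 double bond. On the left stands a nitrile oxide. C6 carries the trifluoromethyl group and is triply bonded to N8, N8 bears a formal positive charge, and O1, singly bonded to N8, bears a formal negative charge. Its partner is an alkene with a methylene end, C9, doubly bonded to C4, and C4 carries both the chlorine and the methyl ester group. Each end of the three-atom chain C6, N8, O1 must find a carbon of the alkene, and the product as drawn says which finds which: O1 is bonded to C4 and C6 to C9. Two bonds form, C6-C9 and O1-C4, and none of the drawn bonds breaks. C9-C4 drops to a single bond. C6-N8, triple as drawn in the nitrile oxide, is a double bond in the product. O1-N8 is drawn single on both sides, and the formal charges on N8 and O1 are absent from the product. The product is a neutral five-membered ring in which C4 is a stereocentre bearing O1, C9, the chlorine and the ester group, while C9 is a ring methylene between C4 and C6. How high is the barrier to this ring closure?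

Each number in a solvent rests on single points at the gas-phase geometries, in electronic energy at B3LYP-D3(BJ)/def2-SVP, and is set against the gas phase; the barrier is counted from the complex of the two partners; up to 0.5 kcal/mol counts as about the same. For this saddle point the calculation gives a barrier of 12.3 kcal/mol in the gas phase. At that saddle point O1-C4 and C6-C9 are the two bonds in the making. In acetonitrile the conductor-like model lowers the barrier by 1.6 kcal/mol and SMD lowers it by 2.1 kcal/mol. In toluene the conductor-like model lowers the barrier by 0.8 kcal/mol and SMD lowers it by 1.0 kcal/mol. In the conductor-like model the barrier comes out 0.8 kcal/mol lower in acetonitrile than in toluene. By charge is meant the IAO charge. The labelled atoms are O1, N8 and C6 of the nitrile oxide and C4 and C9 of the alkene, and at them C6-C9 and O1-C4 form, C9-C4 drops to a single bond and C6-N8 goes from triple to double as drawn. Signs aside, the labelled atoms bear 0.15 e less charge at the transition state than at the reactant end of the path. Take 100 steps computed alike whose labelled atoms bear over 0.10 e less charge, signs aside, at the transition state: acetonitrile in the conductor-like model lowers the barrier in 31 of them, leaves it about the same in 36 and raises it in 33; this step is among the 31 with the lower barrier; in SMD acetonitrile lowers this step's barrier.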